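`C[Si](C)(C)[C:9](=[O:1])[CH:3]=[C:8]=[O:5].FC(F)(F)[CH:6]=[O:10]>>C[Si](C)(C)[C:9]1=[CH:3][C:8](=[O:5])[O:10][C@H:6](C(F)(F)F)[O:1]1`

`C[Si](C)(C)[C:9](=[O:1])[CH:3]=[C:8]=[O:5].[CH2:6]=[O:10]>>C[Si](C)(C)[C:9]1=[CH:3][C:8](=[O:5])[O:10][CH2:6][O:1]1`

The pair shown is made of two reactions of a single class: each time, from left to right as drawn, a [4+2] cycloaddition of an alpha-oxoketene with a carbonyl compound to a 1,3-dioxin-4-one.

The trifluoromethyl member and the hydrogen member start from the same alpha-oxoketene, `C[Si](C)(C)[C:9](=[O:1])[CH:3]=[C:8]=[O:5]`. Its chain runs from O1, double-bonded to C9, through C3 to C8 and ends in O5 on C8, and C9 carries a trimethylsilyl group. The other molecule on the left-hand side is a carbonyl compound with a C6-O10 double bond: `[O:10]=[CH:6]C(F)(F)F` in the trifluoromethyl member, `[CH2:6]=[O:10]` in the hydrogen member. Each right-hand side is a single molecule with a six-membered ring, `C[Si](C)(C)[C:9]1=[CH:3][C:8](=[O:5])[O:10][C@H:6](C(F)(F)F)[O:1]1` for the trifluoromethyl member and `C[Si](C)(C)[C:9]1=[CH:3][C:8](=[O:5])[O:10][CH2:6][O:1]1` for the hydrogen member. The ring runs O1, C9, C3, C8, O10, C6 and back to O1.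

The right-hand side has two bonds that the left-hand side lacks, O1-C6 and C8-O10, and these close the ring. The drawing loses no connection between two atoms. O1-C9 drops to a single bond, C3-C8 drops to a single bond, C6-O10 drops to a single bond, and C9-C3 rises to a double bond.

The one group changed is the group on C6: trifluoromethyl in the trifluoromethyl member, a hydrogen atom in the hydrogen member. On the left-hand side it sits on the carbonyl carbon C6, and on the right-hand side on the ring carbon C6, between O1 and O10. C6 is one end of the new O1-C6 bond and of C6-O10; the other new bond, C8-O10, is joined to C6 through O10.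

Reaction energies are ranked with their signs, the more negative being the lower, and not ranked at 1.0 kcal/mol or less apart; what is compared throughout is the electronic reaction energy in the gas phase; the four numbers rest on the structures optimised at B3LYP-D3(BJ)/def2-SVP; one definition serves both members: right-hand side less left-hand side, taken between the separate, relaxed molecules of the two sides.

The trifluoromethyl member's reaction energy at B3LYP-D3(BJ)/def2-SVP amounts to -40.1 kcal/mol, the hydrogen member's to -39.9 kcal/mol: too close to call, the difference being 0.2 kcal/mol.

At ωB97M-V/def2-TZVP the reaction energy of the trifluoromethyl member is -38.0 kcal/mol and that of the hydrogen member -39.3 kcal/mol; the hydrogen member's reaction energy is the lower of the two, by 1.3 kcal/mol.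

The difference, the hydrogen member's reaction energy less the trifluoromethyl member's, is what a formal exchange would cost or give: the hydrogen member's reaction forwards together with the trifluoromethyl member's backwards.

From B3LYP-D3(BJ)/def2-SVP to ωB97M-V/def2-TZVP, +2.1 kcal/mol is the shift of the trifluoromethyl member's reaction energy and +0.6 kcal/mol that of the hydrogen member's; with its sign, the difference is +0.2 kcal/mol before and -1.3 kcal/mol after the change, 1.5 kcal/mol apart.

From 468 reactions of this class 824 pairs were formed and counted: a reaction energy shifts by 1.3 kcal/mol in the median, a difference by 0.6 kcal/mol (sizes only); eight in ten differences change by 1.4 kcal/mol at most; a lower member is named at B3LYP-D3(BJ)/def2-SVP in 551 pairs; at ωB97M-V/def2-TZVP that member stays lower in 472, gives way in 1, and the call is too close in 78; the pairs counted for the class include this pair.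

For a pair of the class that was not counted, take the difference as it stands at B3LYP-D3(BJ)/def2-SVP and use that value at ωB97M-V/def2-TZVP: eight pairs out of ten stay within 1.4 kcal/mol; in 472 of the 551 ranked pairs the lower member stays the same; single reaction energies are shifted at least twice as much, 1.3 kcal/mol against 0.6 kcal/mol in the median; what is measured is the change of level, not the error of either level.

For this pair the rule is off by 1.5 kcal/mol, a miss outside the 1.4 kcal/mol that covers eight pairs in ten; and a ranking is possible at ωB97M-V/def2-TZVP (the hydrogen member lower) but not at B3LYP-D3(BJ)/def2-SVP.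

How often such an estimate holds was counted on some computed cases of the class; for further cases it may hold less often.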